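The groups at the reacting atoms can be read straight from `COC(=O)[N-:8][N+:3](C)=[CH2:2].N#CC[CH:9]=[CH2:4]>>COC(=O)[N:8]1[N:3](C)[CH2:2][C@@H:9](CC#N)[CH2:4]1`. As drawn, from left to right, this step is a 1,3-dipolar cycloaddition of an azomethine imine to an alkene.

What does the azomethine imine carry? Its three reacting atoms run N8, N3, C2. N8 bears the formal negative charge and the methoxycarbonyl group, an ester group bound through its carbonyl carbon. N3 bears the formal positive charge and a methyl group, and it is doubly bonded to C2. C2 is a methylene end with two hydrogens.

What does the alkene carry? Its double bond joins C9 and C4. C4 is a terminal methylene. C9 bears one hydrogen and a cyanomethyl group, so the cyano group stands one carbon away from the reacting atom.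

Which bonds change? Two bonds form, each between an end of the azomethine imine and an end of the alkene. C2-C9 forms between the methylene end and the carbon with the cyanomethyl group, and N8-C4 forms between the negatively charged nitrogen and the terminal methylene. C2-N3 drops to a single bond, and C9-C4 drops to a single bond. The bond between the two nitrogens stays in place, as do the ester and cyano groups.

What is new in the product, `COC(=O)[N:8]1[CH2:4][C@H:9](CC#N)[CH2:2][N:3]1C`? It has a five-membered ring, and the two formal charges are gone. The ring holds two adjacent nitrogens, with the ester group on N8 and the methyl group on N3. C9 keeps the cyanomethyl group and is now a stereocentre, drawn with one configuration.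

What shape does the transition state take? In the calculation it is endo.

The geometries come from B3LYP-D3(BJ)/def2-SVP; the barriers, electronic energies in the gas phase, count from the complex of the two partners. At B3LYP-D3(BJ)/def2-SVP the saddle point lies 0.2 kcal/mol below the separated molecules and above the complex to which they first bind, 8.7 kcal/mol below them: the barriers here count from that complex. One caution: in a basis of this size each partner borrows the other's basis functions once the two are close, which lowers the complex and the transition state by a few kcal/mol against the separated molecules (basis-set superposition).

+3.7 kcal/mol: by so much this step's barrier moves from B3LYP-D3(BJ)/def2-SVP, 8.5 kcal/mol, to ωB97M-V/def2-TZVP, 12.2 kcal/mol. For that change the class's median is +3.7 kcal/mol over 133 steps computed alike; eight of ten lie between +2.5 kcal/mol and +4.4 kcal/mol; this step lies inside that span. In eight of ten or more of these steps the class's median, added to the barrier at B3LYP-D3(BJ)/def2-SVP, gave the barrier at ωB97M-V/def2-TZVP to within 1.2 kcal/mol: on a next step of the class computed alike allow for that much. For this step the sum is 12.2 kcal/mol and the barrier at ωB97M-V/def2-TZVP 12.2 kcal/mol: 0.0 kcal/mol apart, within the allowance; taken as it is, the barrier at B3LYP-D3(BJ)/def2-SVP misses that at ωB97M-V/def2-TZVP by 3.7 kcal/mol; this step is one of the 133 steps counted.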